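`C1C[C:2](=[O+:6][O-:3])C1.C1COC(C[OH:8])O1`

The bonds at stake are C2-O8, O3-H8 and O8-H8 in the step `C1C[C:2](=[O+:6][O-:3])C1.C1COC(C[OH:8])O1>>C1C[C:2]([O:6][OH:3])([O:8]CC2OCCO2)C1`. C2-O8 and O3-H8 form, O8-H8 breaks, and C2-O6 drops to a single bond. The step drawn here, read from left to right, is an addition of the O-H bond of a single water or alcohol molecule across a carbonyl oxide, computed in the gas phase. Partner A is `[O-:3][O+:6]=[C:2]1CCC1`, which bears C2, O3 and O6, and partner B is `[OH:8]CC1OCCO1`, which bears H8 and O8. In partner A, C2 is a member of a four-membered carbocycle and carries O6, which bears the formal positive charge; O6 in turn carries O3, which bears the formal negative charge. In partner B, O8 holds H8 and sits on a methylene group attached to a five-membered ring with two oxygen atoms. In the product, C2 carries two oxygen substituents, O8 with its side chain and the O6-O3 unit capped by H8, and the four-membered ring stays intact.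

Several questions are open. Which partner gives electrons? How far has each bond come at the transition state, and does that point lie nearer the reactants or the product? Do O3-H8 and O8-H8 change in concert, and is there an intermediate on the way?

The optimised structure has a single imaginary frequency of 560i cm-1 and lengths of 2.06 Å for C2-O8 and 1.36 Å for O3-H8 and 1.12 Å for O8-H8 at the transition state. O3-H8 makes up 59% of the stretching of the three forming and breaking bonds in the imaginary mode, O8-H8 makes up 31% of the stretching of the three forming and breaking bonds in the imaginary mode, and C2-O8 makes up 9% of the stretching of the three forming and breaking bonds in the imaginary mode. For the progress of each bond, the charges are IAO charges and the bond orders are of Wiberg's kind, in the IAO basis, at B3LYP-D3(BJ)/def2-SVP. The two forming bonds stand at a bond order of 0.30 for C2-O8 at the transition state and a bond order of 0.34 for O3-H8, and the breaking one at a bond order of 0.54 for O8-H8. Between C2 and O6 there remains a bond order of 1.37 for C2-O6. The three forming and breaking bonds have made 28% of their change in bond order on average, and this is an early transition state. Along the path O3-H8 and O8-H8 change together, and O3-H8 and O8-H8 are about equally far along at the transition state. The path has a single stage.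

On the flow of electrons, the gap from the HOMO of partner B to the LUMO of partner A at B3LYP-D3(BJ)/def2-SVP, 5.1 eV, is smaller than the gap from the HOMO of partner A to the LUMO of partner B at B3LYP-D3(BJ)/def2-SVP, 7.4 eV. The partners themselves carry a net charge of -0.01 e on partner A at the transition state and a net charge of 0.01 e on partner B at the transition state.

Now the energy: what follows is free energy (low modes after Grimme, 1 M) at ωB97X-D/def2-TZVP on geometries from B3LYP-D3(BJ)/def2-SVP in the gas phase, with each barrier counted from the separated molecules, wherever nothing else is named. The climb comes out as a barrier of 7.5 kcal/mol above the separated molecules, in free energy (low modes after Grimme, 1 M) at ωB97X-D/def2-TZVP//B3LYP-D3(BJ)/def2-SVP in the gas phase. The step ends at a reaction energy of -32.9 kcal/mol between the separate, relaxed molecules of the two sides, in free energy (low modes after Grimme, 1 M) at ωB97X-D/def2-TZVP//B3LYP-D3(BJ)/def2-SVP in the gas phase.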